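Exam question: trace the step `CS[C@H]1C[C@@H:8]2[N:4]=[N:9][C@H:7]1[CH:5]=[N:6]2>>CS[C@H]1C[CH:8]=[N:6][CH:5]=[CH:7]1.[N:9]#[N:4]` along its path from the reactant to the two products and state how high its barrier stands.

Start with the reactant. C7 and C8 are the bridgehead carbons, and three bridges of two atoms each link them. One bridge is N4 and N9, joined by a double bond. The second is C5 and N6, also joined by a double bond, with C5 on C7 and N6 on C8. The third bridge is made of two carbons: a methylene group on C8 and a ring carbon on C7 that bears the methylthio group. That group therefore sits next to C7, and the methylene group sits next to C8. Each of C7 and C8 carries one hydrogen.

As drawn, from left to right, this step is a retro-Diels-Alder loss of dinitrogen from the bicyclic adduct of an azine and an alkene.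

As drawn, two bonds break, C7-N9 and N4-C8, and both belong to the bridge of N4 and N9. That bridge leaves as `[N:9]#[N:4]`, and the two remaining bridges make up the ring of `CS[C@@H]1[CH:7]=[CH:5][N:6]=[CH:8]C1`. This product is a six-membered ring that keeps the methylthio group. In that ring, C7-C5 rises to a double bond, C8-N6 rises to a double bond and N6-C5 drops to a single bond. N9-N4 rises to a triple bond.

The level is B3LYP-D3(BJ)/def2-SVP in the gas phase and the energies are given in electronic energy, unless something else is named; a barrier is counted from the minimum at the reactant end of the path. Charges are IAO charges and bond orders are Wiberg bond orders in the IAO basis.

Three things are open from the drawing: the place of the transition state on the path, the height of the barrier, and the progress of the bond changes at the transition state.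

Where does the transition state lie? The transition state comes at 26% of the stretch of the path in which the bonds change. The bonds to look at are C7-N9 and N4-C8. At 26% of the stretch of the path in which the bonds change the electronic energy at B3LYP-D3(BJ)/def2-SVP in the gas phase is 6.5 kcal/mol above the minimum at the reactant end of the path, with C7-N9 at 1.86 Å (bond order 0.56), N4-C8 at 1.77 Å (0.61).

How high is the barrier? The climb comes out as a barrier in electronic energy above the minimum at the reactant end of the path at B3LYP-D3(BJ)/def2-SVP in the gas phase that comes to 6.5 kcal/mol. Beside it stands a barrier in electronic energy above the minimum at the reactant end of the path at ωB97M-V/def2-TZVP//B3LYP-D3(BJ)/def2-SVP in the gas phase that comes to 9.9 kcal/mol.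

How far have the bond changes come at the transition state? Judged by how far the bond changes have come at the transition state, 37% on average (under 40% early, over 60% late), the transition state is early; the per cent of the stretch says where it lies on the way, which is another measure. The path runs in one stage.

How long are C7-N9 and N4-C8 at a point past the transition state? At 96% of the stretch of the path in which the bonds change the electronic energy at B3LYP-D3(BJ)/def2-SVP in the gas phase is 22.7 kcal/mol below the minimum at the reactant end of the path, with C7-N9 at 2.49 Å (bond order 0.05), N4-C8 at 2.48 Å (0.05).

The point at 96% of that stretch is not the path's end: its energy stands 13.5 kcal/mol above the minimum at the product end of the path. The calculation gives a reaction energy in electronic energy between the minima at the two ends of the path at B3LYP-D3(BJ)/def2-SVP in the gas phase that comes to -36.2 kcal/mol.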